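`[N-:5]=[N+:9]=[O:8].COC(=O)CN1C(=O)[CH:7]=[CH:6]C1=O`

Let us start with the bonds. O8-C7 forms and N5-C6 forms. That joins the two ends of `[N-:5]=[N+:9]=[O:8]` to the two alkene carbons of `COC(=O)CN1C(=O)[CH:7]=[CH:6]C1=O`. In the same step C7-C6 and N9-O8 drop to single bonds, and N9 stays between O8 and N5. The reacting atoms O8, N9, N5, C6 and C7 form a ring of five atoms at the transition state, and the product `COC(=O)CN1C(=O)[C@@H:7]2[O:8][N:9]=[N:5][C@@H:6]2C1=O` keeps that ring beside the imide ring. The ester arm hangs on the imide nitrogen and takes no part in the bond changes.

There is one saddle point, then. How high does it lie? And what do we mean when we say its height? Which kind of energy do we quote, and from which starting point do we count? We need a convention before any number goes on the board: unless something else is named, an energy here is an electronic energy at ωB97M-V/def2-TZVP on geometries from B3LYP-D3(BJ)/def2-SVP in the gas phase, and a barrier is counted from the separated molecules.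

With that settled, the calculation gives a 28.5 kcal/mol barrier in electronic energy above the separated molecules at ωB97M-V/def2-TZVP//B3LYP-D3(BJ)/def2-SVP in the gas phase. Now we walk through the kinds of energy, one at a time. For the vibrational ground state, going from electronic energy to electronic energy with zero-point energy at B3LYP-D3(BJ)/def2-SVP in the gas phase moves the barrier, counted from the separated molecules, by 0.8 kcal/mol, which counts as about the same. For the thermal terms, going from electronic energy to enthalpy at B3LYP-D3(BJ)/def2-SVP in the gas phase moves the barrier, counted from the separated molecules, by 0.0 kcal/mol, which counts as about the same. The free energy is the next stop, and here going from electronic energy to free energy (harmonic, 1 atm) at B3LYP-D3(BJ)/def2-SVP in the gas phase raises the barrier, counted from the separated molecules, by 12.2 kcal/mol.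

What about the softest vibrations of the transition state and of the partners? The treatment after Grimme lets the entropy of each vibration lie between that of a harmonic oscillator and that of a free rotor, closer to the rotor the softer the vibration is, while zero-point energy and enthalpy stay harmonic. On our saddle point, going from electronic energy to free energy (low modes after Grimme, 1 atm) at B3LYP-D3(BJ)/def2-SVP in the gas phase raises the barrier, counted from the separated molecules, by 12.4 kcal/mol.

Then comes the standard state. With the harmonic treatment we find a 38.8 kcal/mol barrier in free energy (harmonic, 1 M) above the separated molecules at ωB97M-V/def2-TZVP//B3LYP-D3(BJ)/def2-SVP in the gas phase. With the low modes treated after Grimme the same saddle point has a 39.0 kcal/mol barrier in free energy (low modes after Grimme, 1 M) above the separated molecules at ωB97M-V/def2-TZVP//B3LYP-D3(BJ)/def2-SVP in the gas phase.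

Now the second question, the starting point of the count. What do we get when the two molecules have already met? For that other zero we get a 32.5 kcal/mol barrier in electronic energy above the complex of the two partners at ωB97M-V/def2-TZVP//B3LYP-D3(BJ)/def2-SVP in the gas phase. In free energy the computed value is a 35.3 kcal/mol barrier in free energy (harmonic, 1 M) above the complex of the two partners at ωB97M-V/def2-TZVP//B3LYP-D3(BJ)/def2-SVP in the gas phase. How far apart do the two zeros lie on the level of the geometries? There, counted from the complex of the two partners the barrier in electronic energy at B3LYP-D3(BJ)/def2-SVP in the gas phase is 5.9 kcal/mol higher than counted from the separated molecules. One caution: in a basis of this size each partner borrows the other's basis functions once the two are close, which lowers the complex and the transition state by a few kcal/mol against the separated molecules (basis-set superposition).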